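`N[C:11](=[O:4])[CH3:6].C[CH2:7][C:5](C)(O)[OH:3]`

I trace the ring of reacting atoms. At the saddle point it holds eight of them: C7, H6, C6, C11, O4, H3, O3, C5, and back to C7. I check it against the drawn molecules. One is `N[C:11](=[O:4])[CH3:6]`, an amide with a methyl group at C6. The other is `C[CH2:7][C:5](C)(O)[OH:3]`, with two hydroxyl groups on C5 and an ethyl group attached through C7.

Now the bonds, one at a time. C6-H6 breaks. C7-H6 forms, and that hydrogen ends up in ethane, `C[CH3:7]`. C5-C7 breaks, and the ethyl group leaves its carbon. O3-H3 breaks. H3-O4 forms. C5-O3 rises to a double bond, which gives acetic acid, `CC(=O)O`. C6-C11 rises to a double bond. C11-O4 drops to a single bond. What remains of the amide is `C=C(N)O`. Two bonds form and three break in the same step. I commit to that count.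

The saddle point and the minima on both sides were optimised at B3LYP-D3(BJ)/def2-SVP. The two other levels are single points on those geometries. What do I want to know? How high is the barrier at the geometry's own level? By how much does the number differ at each other level? What does the reaction energy come to at each?

I need a convention here: energies are given in electronic energy at B3LYP-D3(BJ)/def2-SVP in the gas phase, unless something else is named, and a barrier is counted from the separated molecules.

Shifts come next, one level after the other. The calculation finds that going from B3LYP-D3(BJ)/def2-SVP to M06-2X/def2-TZVP//B3LYP-D3(BJ)/def2-SVP, in electronic energy in the gas phase, raises the barrier, counted from the separated molecules, by 13.9 kcal/mol. For the third level, going from B3LYP-D3(BJ)/def2-SVP to ωB97M-V/def2-TZVP//B3LYP-D3(BJ)/def2-SVP, in electronic energy in the gas phase, raises the barrier, counted from the separated molecules, by 14.9 kcal/mol.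

Now the barriers themselves, in the same order of levels: with the saddle point and the minima on both sides kept as optimised at B3LYP-D3(BJ)/def2-SVP, the barrier in electronic energy above the separated molecules in the gas phase comes to 58.4 kcal/mol at B3LYP-D3(BJ)/def2-SVP, 72.2 kcal/mol at M06-2X/def2-TZVP and 73.2 kcal/mol at ωB97M-V/def2-TZVP.

The reaction energies get their own turn. The geometry's own level yields a reaction energy of 21.7 kcal/mol in electronic energy between the separate, relaxed molecules of the two sides at B3LYP-D3(BJ)/def2-SVP in the gas phase. Next I note a reaction energy of 22.2 kcal/mol in electronic energy between the separate, relaxed molecules of the two sides at M06-2X/def2-TZVP//B3LYP-D3(BJ)/def2-SVP in the gas phase. The list closes with a reaction energy of 22.2 kcal/mol in electronic energy between the separate, relaxed molecules of the two sides at ωB97M-V/def2-TZVP//B3LYP-D3(BJ)/def2-SVP in the gas phase.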